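Start with what you can read off the drawing, `C[Si](C)(C)[C@H:8]1[C:3](=O)[CH:4]=[C:6]1CC#N>>C[Si](C)(C)/[CH:8]=[C:6](\CC#N)[CH:4]=[C:3]=O`. The left-hand molecule has a four-membered ring. Go round it with me. C8 carries the trimethylsilyl group and one hydrogen. Its neighbour C3 is the carbonyl carbon, with its oxygen outside the ring. C4 carries one hydrogen and is joined by a double bond to C6. C6 carries the cyanomethyl group and is bonded back to C8. So the silyl group sits on one end of the sigma bond C3-C8, the carbonyl sits at the other end, and the cyano group stands one methylene away from the ring.

Now compare the right-hand side. What has happened to the ring? It is gone. C3-C8 breaks. C6-C8 rises to a double bond, C3-C4 rises to a double bond, and C4-C6 drops to a single bond. C3 now has two double bonds, one to oxygen and one to C4, and the trimethylsilyl group stands on an alkene carbon. Which atoms carry hydrogen on the right? C8 and C4, one each, as on the left. The cyano group stays on its methylene, and that methylene stays on C6 on both sides. Count the changes: one sigma bond breaks, and nothing new forms between atoms that were apart.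

As drawn, from left to right, this step is an electrocyclic ring opening of a cyclobutenone to a vinylketene.

What would you say from these structures alone? Here is how a forecaster reasoned with no number in hand. The forecaster reasoned that the sigma bond and the pi bonds would reorganize in one concerted event, with one stage and a single transition state. The forecaster argued that opening the ring should bring a large driving force, and that the transition state should therefore come early. At that point C3-C8 would be stretched only moderately, and little ketene character would have developed yet. The forecaster thought that the trimethylsilyl group should act as a donor at the breaking carbon and lower the barrier somewhat. It guessed a figure for that barrier in kcal/mol.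

Let us test all that along the path. The level is B3LYP-D3(BJ)/def2-SVP in the gas phase and the energies are given in electronic energy, unless something else is named; a barrier is counted from the minimum at the reactant end of the path. Bond orders are Wiberg bond orders in the IAO basis and charges are IAO charges.

Your eye belongs on C3 and C8, the pair whose bond breaks. Where do they stand near the start of the stretch in which the bonds change? 1% into the stretch of the path in which the bonds change, the electronic energy at B3LYP-D3(BJ)/def2-SVP in the gas phase stands at 9.5 kcal/mol above the minimum at the reactant end of the path; C3-C8 is 1.65 Å long (bond order 0.87).

Next, go to the top of the climb. Where on the stretch does it lie? The transition state comes at 60% of the stretch of the path in which the bonds change. The blind forecast that the transition state would be early does not hold: judged by how far the bond changes have come, the transition state is central.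

How high is that top? The calculation gives a barrier in electronic energy above the minimum at the reactant end of the path at B3LYP-D3(BJ)/def2-SVP in the gas phase that comes to 25.0 kcal/mol. Beside it stands a barrier in electronic energy above the minimum at the reactant end of the path at ωB97M-V/def2-TZVP//B3LYP-D3(BJ)/def2-SVP in the gas phase that comes to 28.1 kcal/mol. For the height, the blind forecast of 26.0 kcal/mol for the barrier in electronic energy above the minimum at the reactant end of the path at B3LYP-D3(BJ)/def2-SVP in the gas phase lies 1.0 kcal/mol over the calculated value and counts as a hit.

Do the bonds change in one sweep or one after the other? The blind forecast that the path would run in one stage holds: along the path the bonds change in one stage. And where on the stretch does the breaking bond reach its midpoint? C3-C8 reaches half of its change at 55% of the stretch of the path in which the bonds change.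

Now stay with the same pair of atoms on the far side of the top, near the close of the stretch. 98% into the stretch of the path in which the bonds change, the electronic energy at B3LYP-D3(BJ)/def2-SVP in the gas phase stands at 14.7 kcal/mol above the minimum at the reactant end of the path; C3-C8 is 2.50 Å long (bond order 0.10). The point at 98% of that stretch is not the path's end: its energy stands 15.4 kcal/mol above the minimum at the product end of the path. For the whole step you get a reaction energy of -0.7 kcal/mol in electronic energy between the minima at the two ends of the path at B3LYP-D3(BJ)/def2-SVP in the gas phase. At this level, the driving force is smaller than the forecaster expected.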